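`C[C:8](=O)[N:1](O)[CH:6]=[O:9]`

With C8-O9 to be made and N1-C8 to be broken in `C[C:8](=O)[N:1](O)[CH:6]=[O:9]>>C[C:8](=O)[O:9]/[CH:6]=[N:1]\O`, how far does the barrier of this step move between two kinds of calculation on one set of geometries, and what does that say for a next step of the same class? What changes in this step is this: a carbon-oxygen bond forms, a carbon-nitrogen bond breaks, a carbon-nitrogen single bond becomes a double bond and a carbon-oxygen double bond becomes a single bond; the class of this step holds steps that start from one molecule, taken from two public data sets and computed anew, that share one pattern of such changes with it. For the class it counts which bonds change and which of them share an atom, nothing else in the molecule; no member has more than 10 non-hydrogen atoms. The reactant is an open-chain molecule in which N1 carries three groups: a hydroxyl group, an acetyl group attached through its carbonyl carbon C8, and a formyl group attached through C6. C8 bears a methyl group and a doubly bonded oxygen; C6 bears one hydrogen and the doubly bonded O9. The acetyl group passes from N1 to O9, the oxygen of the formyl group. At the saddle point N1, C6, O9 and C8 make up a ring of four atoms. C6-O9 drops to a single bond and N1-C6 rises to a double bond. The product is open-chain as well: O9 now links C8 to C6, and C6, with its hydrogen, is doubly bonded to N1, which bears the hydroxyl group and no acyl group. On geometries from B3LYP-D3(BJ)/def2-SVP throughout: electronic energies in the gas phase, with barriers from the minimum at the reactant end of the path. This step's barrier reads 67.0 kcal/mol at M06-2X/def2-TZVP and 65.2 kcal/mol at ωB97M-V/def2-TZVP, a move by -1.8 kcal/mol. Of its class 122 steps are computed alike: for them that move has a median of -2.3 kcal/mol, and eight of ten lie between -3.6 kcal/mol and -1.6 kcal/mol: this step lies inside that span. For a next step of this class computed alike, add the class's median to its barrier at M06-2X/def2-TZVP and allow 1.3 kcal/mol either way for the barrier at ωB97M-V/def2-TZVP: of the steps counted, eight of ten or more bear that out. For this step the sum of 67.0 kcal/mol and the median is 64.7 kcal/mol; the barrier at ωB97M-V/def2-TZVP is 65.2 kcal/mol, 0.5 kcal/mol away, within the allowance; without the median the distance is 1.8 kcal/mol. This step belongs to the 122 steps counted.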